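Take the reaction as drawn, `COC(=O)[N:1]=[N+:6]=[N-:5].C[C:3]#[C:2]C(F)(F)F>>COC(=O)[n:1]1[n:6][n:5][c:3](C)[c:2]1C(F)(F)F`, and look at what sits on the reacting atoms. On the azide, N1 carries the ester group, N6 is the middle nitrogen and N5 is the end nitrogen, with no group on it. On the alkyne, C2 carries the trifluoromethyl group and C3 carries the methyl group. Which bonds form? Two: N1-C2 and N5-C3. The product has a ring of five atoms, with the ester group and the trifluoromethyl group on neighbouring ring atoms. The step drawn here, read from left to right, is a 1,3-dipolar cycloaddition of an azide to an alkyne.

So what is open for you? How high is the barrier, and how far does that number differ from one level of theory to another? The saddle point and the minima on both sides were optimised at B3LYP-D3(BJ)/def2-SVP, and each other level you meet today is a single point on those geometries. Energies are given in electronic energy at B3LYP-D3(BJ)/def2-SVP in the gas phase and a barrier is counted from the separated molecules, unless something else is named. For the level of the geometry, the calculation gives a barrier of 14.6 kcal/mol at B3LYP-D3(BJ)/def2-SVP in the gas phase, in electronic energy, above the separated molecules. The step as a whole comes with a -64.6 kcal/mol reaction energy at B3LYP-D3(BJ)/def2-SVP in the gas phase, in electronic energy, between the separate, relaxed molecules of the two sides.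

Now keep the structures and change the level. What do you get from M06-2X/6-31G(d)? You get a barrier of 18.6 kcal/mol at M06-2X/6-31G(d)//B3LYP-D3(BJ)/def2-SVP in the gas phase, in electronic energy, above the separated molecules. The two sides are separated by a -70.2 kcal/mol reaction energy at M06-2X/6-31G(d)//B3LYP-D3(BJ)/def2-SVP in the gas phase, in electronic energy, between the separate, relaxed molecules of the two sides. Going from B3LYP-D3(BJ)/def2-SVP to M06-2X/6-31G(d)//B3LYP-D3(BJ)/def2-SVP, in electronic energy in the gas phase, raises the barrier, counted from the separated molecules, by 4.0 kcal/mol.

Next, the same name in front of the slash with another basis set behind it: M06-2X/def2-TZVP. Here the saddle point stands at a barrier of 24.1 kcal/mol at M06-2X/def2-TZVP//B3LYP-D3(BJ)/def2-SVP in the gas phase, in electronic energy, above the separated molecules. The step comes with a -59.9 kcal/mol reaction energy at M06-2X/def2-TZVP//B3LYP-D3(BJ)/def2-SVP in the gas phase, in electronic energy, between the separate, relaxed molecules of the two sides. Going from B3LYP-D3(BJ)/def2-SVP to M06-2X/def2-TZVP//B3LYP-D3(BJ)/def2-SVP, in electronic energy in the gas phase, raises the barrier, counted from the separated molecules, by 9.5 kcal/mol.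

Now change the name in front of the slash. What does ωB97X-D/def2-SVP give you? On the same geometries you find a barrier of 19.0 kcal/mol at ωB97X-D/def2-SVP//B3LYP-D3(BJ)/def2-SVP in the gas phase, in electronic energy, above the separated molecules. For the whole step you read a -70.4 kcal/mol reaction energy at ωB97X-D/def2-SVP//B3LYP-D3(BJ)/def2-SVP in the gas phase, in electronic energy, between the separate, relaxed molecules of the two sides. Going from B3LYP-D3(BJ)/def2-SVP to ωB97X-D/def2-SVP//B3LYP-D3(BJ)/def2-SVP, in electronic energy in the gas phase, raises the barrier, counted from the separated molecules, by 4.4 kcal/mol.

And the remaining level, ωB97X-D/def2-TZVP? You find a barrier of 23.9 kcal/mol at ωB97X-D/def2-TZVP//B3LYP-D3(BJ)/def2-SVP in the gas phase, in electronic energy, above the separated molecules. Beside it stands a -61.0 kcal/mol reaction energy at ωB97X-D/def2-TZVP//B3LYP-D3(BJ)/def2-SVP in the gas phase, in electronic energy, between the separate, relaxed molecules of the two sides. Going from B3LYP-D3(BJ)/def2-SVP to ωB97X-D/def2-TZVP//B3LYP-D3(BJ)/def2-SVP, in electronic energy in the gas phase, raises the barrier, counted from the separated molecules, by 9.3 kcal/mol.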